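Look first at the groups on the reacting atoms in this reaction: `s1c2c(nc1NC(NCc1ccc(OC)cc1)=O)ccc(c2)C(=O)[CH:8]=[CH2:3].F[C:5](F)F>>COc1ccc(CNC(Nc2nc3ccc(cc3s2)C([CH:8][CH2:3][C:5](F)(F)F)=O)=O)cc1`. C8 is joined to the carbonyl carbon, and that carbonyl group sits on the fused ring system. C3 is the methylene end of the double bond and carries two hydrogens. C5 is the carbon of the trifluoromethyl radical and bears three fluorine atoms. The step is an addition of a carbon radical at the methylene end of an alkene that bears a carbonyl group.

Which bonds change? C3-C5 forms as a new bond, and C3-C8 drops to a single bond.

What would you expect from these structures? The forecaster reasoned that a strong sigma bond replacing a weak pi bond should release a great deal of energy. The forecaster judged the trifluoromethyl radical to be very reactive and strongly electrophilic. The forecaster thought that the electron-poor alkene would give weaker polar assistance, but conjugation with the carbonyl group should narrow the frontier orbital gap. Both effects should bear on the height of the barrier. The forecaster reasoned that such a large energy release should give an early transition state. The forming C3-C5 bond should then be long, well beyond a normal single bond.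

Now you can compare the structures. In the reactant the double bond shows C3-C8 measuring 1.33 Å at the path's start. How long are the two bonds at the saddle point? The saddle point has C3-C5 measuring 2.44 Å at the saddle point and C3-C8 measuring 1.34 Å in the transition structure. The guess of 2.38 Å for C3-C5 lay 0.06 Å too short. In the product, the computed structure has C3-C5 at 1.51 Å at the end of the path and C3-C8 measuring 1.49 Å at the product end of the path.

What about the energies? Here, energies are gas-phase electronic energy, counted from the complex of the two partners. A neural network potential named OrbMol v2 provided the energies and structures. How high does the barrier lie? The calculation shows a barrier that comes to 2.9 kcal/mol. As for the height, the blind guess of 4.0 kcal/mol for the barrier lay 1.1 kcal/mol too high. And where does the step finish? For the whole step you get a -40.5 kcal/mol reaction energy from the first minimum to the last. A single conformer and arrangement of the partners was followed, and a lower one may exist. The potential approximates ωB97M-V in def2-TZVPD.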